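`N#CC[C:5]#[N+:4][S-:2].C[C:3](C)=[CH:9]c1ncco1>>C[C:3]1(C)[C:5](CC#N)=[N:4][S:2][C@@H:9]1c1ncco1`

`C[C:5]#[N+:4][S-:2].C[C:3](C)=[CH:9]c1ncco1>>C[C:5]1=[N:4][S:2][C@H:9](c2ncco2)[C:3]1(C)C`

As drawn, from left to right, either reaction is a 1,3-dipolar cycloaddition of a nitrile sulfide to an alkene.

What stays the same in both reactions is the alkene and the way the new ring is built. The alkene carries two methyl groups on C3, and a hydrogen and an oxazole ring on C9. The oxazole is attached through its ring carbon between nitrogen and oxygen. The other partner is a nitrile sulfide, a chain of three atoms, C5, N4 and S2, drawn with a triple bond C5-N4, a positive charge on N4 and a negative charge on S2.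

In both the cyanomethyl member and the methyl member, two bonds form: C5-C3 and S2-C9. No bond breaks as drawn. C3-C9 drops to a single bond, and C5-N4 is drawn triple in the nitrile sulfide and double in the product. Nitrogen and sulfur stay joined.

One group is changed, and it sits on C5, a reacting atom that gets a new bond. In the cyanomethyl member, C5 carries a methylene carbon bearing a cyano group. In the methyl member, C5 carries a methyl group.

Each product is a five-membered ring of C3, C5, N4, S2 and C9. C3 holds the two methyl groups, C9 holds the hydrogen and the untouched oxazole ring, and C5 keeps the group it came with.

For either member a barrier is the height above the separated molecules; all barriers here are electronic energies from one level, B3LYP-D3(BJ)/def2-SVP; at 1.0 kcal/mol or less a gap counts as too close to call; one set of geometries, from the gas phase, serves both media.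

In the gas phase the barrier is 3.4 kcal/mol for the cyanomethyl member and 7.8 kcal/mol for the methyl member, a gap of 4.4 kcal/mol with the cyanomethyl member as the lower.

For the cyanomethyl member the barrier in a conductor-like polarizable continuum model of toluene is 5.5 kcal/mol, for the methyl member it is 9.8 kcal/mol; between the two lies a gap of 4.3 kcal/mol, the cyanomethyl member being the lower.

Between the gas phase and the conductor-like model of toluene the two barriers move by +2.1 kcal/mol (the cyanomethyl member) and +2.0 kcal/mol (the methyl member); the gap, the methyl member's barrier less the cyanomethyl member's, goes from +4.4 kcal/mol to +4.3 kcal/mol: a move of 0.1 kcal/mol.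

Taking the counted pairs of the class together, 522 pairs of 364 reactions, a barrier's move has a median size of 1.5 kcal/mol, a gap's move one of 0.3 kcal/mol, and eight of ten gaps move by no more than 0.6 kcal/mol; 284 of the pairs have a gap that is called in the gas phase: in the conductor-like model of toluene the order is kept in 258 of these, turned round in none and too close to call in 26; the count holds this pair too.

Turning to a further pair of the class, the estimate of the gap in the conductor-like model of toluene is the gap in the gas phase, to within 0.6 kcal/mol in eight cases of ten; the barriers themselves move at least twice as far: 1.5 kcal/mol in the median against 0.3 kcal/mol; what is counted is how the change of medium carries through a pair, not the error of the continuum model.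

Worked on this pair: a move of 0.1 kcal/mol, within the 0.6 kcal/mol that eight of ten keep; and the order stands: the lower barrier is the cyanomethyl member's in the gas phase and in the conductor-like model of toluene.

How often such an estimate holds was counted on some computed cases of the class; for further cases it may hold less often.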